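The drawn structures, `[CH2:4]=[CH:1][O-:6].CS[C:8]1=[CH:2]C(=O)C=C[C:3]1=O>>CS[C:8]1=[C:3]([O-])C=CC(=O)[C@@H:2]1[O:6][CH:1]=[CH2:4]`, place a formal negative charge on O6, which is bonded to C1, while C1 is double-bonded to the methylene end C4. Partner A is `[CH2:4]=[CH:1][O-:6]`, which bears C1, C4 and O6, and partner B is `CS[C:8]1=[CH:2]C(=O)C=C[C:3]1=O`, which bears C2, C3 and C8. In partner B, C2 bears one hydrogen, stands next to a ring carbonyl carbon and is double-bonded to C8. C8 carries the methylthio group and is also bonded to C3, the other ring carbonyl carbon. As drawn, from left to right, this step is a conjugate addition to an unsaturated carbonyl compound. One bond forms, O6-C2. In the ring, C2-C8 drops to a single bond and C8-C3 rises to a double bond, and the oxygen on C3 ends singly bonded and bears the negative charge in the product. How long is the new bond at the transition state, how far has it come, and what has happened to the neighbouring bonds? Which partner gives electrons?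

The charges are IAO charges and the bond orders are of Wiberg's kind, in the IAO basis, at B3LYP-D3(BJ)/ma-def2-SVP (with p functions on hydrogen). The optimised saddle point has an O6-C2 distance of 1.84 Å at the transition state, set against an O6-C2 distance of 1.48 Å at the product end of the path. The new bond carries a bond order of 0.47 for O6-C2 at the transition state, and O6-C2 stands at 54% of its change in bond order. Within the ring, the calculation finds a bond order of 1.34 for C2-C8 and a bond order of 1.24 for C8-C3. Within partner A, the two bonds around C1 stand at a bond order of 1.20 for C1-O6 and a bond order of 1.78 for C4-C1. This is a central transition state. The electrons travel across the new bond: partner A has given up 0.50 e of charge at the transition state, and partner B has taken up 0.50 e of charge at the transition state.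

Energies come next. Unless something else is named, an energy here is a free energy (low modes after Grimme, 1 atm) at ωB97M-V/def2-TZVP on geometries from B3LYP-D3(BJ)/ma-def2-SVP (with p functions on hydrogen) in a conductor-like polarizable continuum model of dimethyl sulfoxide, and a barrier is counted from the separated molecules; the geometries were optimised in that medium too. What does it cost, in electronic energy, to bend each partner into shape? The electronic distortion energy of partner A at B3LYP-D3(BJ)/ma-def2-SVP (with p functions on hydrogen) in a conductor-like polarizable continuum model of dimethyl sulfoxide, 1.1 kcal/mol, is smaller than that of partner B, 11.9 kcal/mol. Against this cost stands an electronic interaction energy of -17.0 kcal/mol between the two distorted partners at the transition state at B3LYP-D3(BJ)/ma-def2-SVP (with p functions on hydrogen) in a conductor-like polarizable continuum model of dimethyl sulfoxide. How high, then, is the step? The calculation gives a barrier in free energy (low modes after Grimme, 1 atm) above the separated molecules at ωB97M-V/def2-TZVP//B3LYP-D3(BJ)/ma-def2-SVP (with p functions on hydrogen) in a conductor-like polarizable continuum model of dimethyl sulfoxide that comes to 9.3 kcal/mol. And where does the step end? Its two sides are separated by a 3.5 kcal/mol reaction energy in free energy (low modes after Grimme, 1 atm) between the separate, relaxed molecules of the two sides at ωB97M-V/def2-TZVP//B3LYP-D3(BJ)/ma-def2-SVP (with p functions on hydrogen) in a conductor-like polarizable continuum model of dimethyl sulfoxide.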